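The ring of atoms in which the bonds change in the step `C[C:3]1=[CH:5][CH:2]=[CH:7]C1.FC[CH:6]=[O:1]>>C[C@@:3]12C[C@@H:7]([CH:2]=[CH:5]1)[O:1][C@H:6]2CF` has six members at the saddle point: C3, C5, C2, C7, O1 and C6. The step drawn here, read from left to right, is a hetero-Diels-Alder reaction of a diene with a heterodienophile. The diene `C[C:3]1=[CH:5][CH:2]=[CH:7]C1` has C3 and C7 at its two ends, with the methyl group on C3 and a methylene group linking C3 and C7 to close its ring. The partner `[O:1]=[CH:6]CF` brings the double bond between C6 and O1, with the fluoromethyl group on C6. Comparing the two sides of the arrow, C3-C6 forms and C7-O1 forms, and these two new bonds tie the molecules into `C[C@:3]12[CH:5]=[CH:2][C@H:7](C1)[O:1][C@H:6]2CF`. In the same step, C5-C2 rises to a double bond, while C3-C5, C2-C7 and C6-O1 each drop to a single bond. The transition state is endo.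

The saddle point and the minima on both sides were optimised at B3LYP-D3(BJ)/def2-SVP, and every other level named here is a single point on those structures. The level is B3LYP-D3(BJ)/def2-SVP in the gas phase, the energies are given in electronic energy and a barrier is counted from the separated molecules, unless something else is named. How high is the saddle point at the level of the optimisation? How far do the other levels differ from that number? And what does each level give for the whole step?

For the optimised structures, the calculation arrives at a barrier of 12.0 kcal/mol in electronic energy above the separated molecules at B3LYP-D3(BJ)/def2-SVP in the gas phase. The single points open with a barrier of 19.8 kcal/mol in electronic energy above the separated molecules at B3LYP/def2-SVP//B3LYP-D3(BJ)/def2-SVP in the gas phase. Then comes a barrier of 17.0 kcal/mol in electronic energy above the separated molecules at B3LYP-D3(BJ)/def2-TZVP//B3LYP-D3(BJ)/def2-SVP in the gas phase. A further single point yields a barrier of 13.2 kcal/mol in electronic energy above the separated molecules at PBE0-D3(BJ)/def2-TZVP//B3LYP-D3(BJ)/def2-SVP in the gas phase. The next in the series brings a barrier of 16.5 kcal/mol in electronic energy above the separated molecules at ωB97M-V/def2-TZVP//B3LYP-D3(BJ)/def2-SVP in the gas phase. The series closes with a barrier of 12.6 kcal/mol in electronic energy above the separated molecules at M06-2X/6-31G(d)//B3LYP-D3(BJ)/def2-SVP in the gas phase.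

Now the two ends of the step, taken in the same order of levels. The optimised structures give a reaction energy that comes to -13.1 kcal/mol in electronic energy between the separate, relaxed molecules of the two sides at B3LYP-D3(BJ)/def2-SVP in the gas phase. The single points begin with a reaction energy that comes to -5.6 kcal/mol in electronic energy between the separate, relaxed molecules of the two sides at B3LYP/def2-SVP//B3LYP-D3(BJ)/def2-SVP in the gas phase. Next stands a reaction energy that comes to -5.8 kcal/mol in electronic energy between the separate, relaxed molecules of the two sides at B3LYP-D3(BJ)/def2-TZVP//B3LYP-D3(BJ)/def2-SVP in the gas phase. The series continues with a reaction energy that comes to -15.6 kcal/mol in electronic energy between the separate, relaxed molecules of the two sides at PBE0-D3(BJ)/def2-TZVP//B3LYP-D3(BJ)/def2-SVP in the gas phase. Then there is a reaction energy that comes to -14.7 kcal/mol in electronic energy between the separate, relaxed molecules of the two sides at ωB97M-V/def2-TZVP//B3LYP-D3(BJ)/def2-SVP in the gas phase. It ends with a reaction energy that comes to -19.9 kcal/mol in electronic energy between the separate, relaxed molecules of the two sides at M06-2X/6-31G(d)//B3LYP-D3(BJ)/def2-SVP in the gas phase.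

What remains is the distance of each barrier from the level of the optimisation. The dispersion term has its own entry here: at B3LYP-D3(BJ)/def2-SVP, in electronic energy, the D3(BJ) dispersion term lowers the barrier, counted from the separated molecules, by 7.8 kcal/mol. Turning to the single points with dispersion included, set against B3LYP-D3(BJ)/def2-SVP, B3LYP-D3(BJ)/def2-TZVP//B3LYP-D3(BJ)/def2-SVP raises the barrier, counted from the separated molecules, by 5.0 kcal/mol; both barriers are in electronic energy in the gas phase. For the next level in the series, set against B3LYP-D3(BJ)/def2-SVP, PBE0-D3(BJ)/def2-TZVP//B3LYP-D3(BJ)/def2-SVP raises the barrier, counted from the separated molecules, by 1.2 kcal/mol; both barriers are in electronic energy in the gas phase. The same comparison continues: set against B3LYP-D3(BJ)/def2-SVP, ωB97M-V/def2-TZVP//B3LYP-D3(BJ)/def2-SVP raises the barrier, counted from the separated molecules, by 4.5 kcal/mol; both barriers are in electronic energy in the gas phase. Finally, set against B3LYP-D3(BJ)/def2-SVP, M06-2X/6-31G(d)//B3LYP-D3(BJ)/def2-SVP moves the barrier, counted from the separated molecules, by 0.6 kcal/mol: the two values count as about the same; both barriers are in electronic energy in the gas phase.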